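The reactant in `CO[C@H:8]1[CH:6]=[C:7](Br)[C:3]1=O>>CO/[CH:8]=[CH:6]/[C:7](Br)=[C:3]=O` carries a methoxy group and a hydrogen on C8, a bromine on C7, a single hydrogen on C6 and the carbonyl oxygen on C3. The drawn ring has four members. Within it, C8 is bonded to C6 and to C3, C7 is bonded to C6 and to C3, and the ring double bond lies between C6 and C7. The carbonyl carbon C3 thus stands next to both the bromine-bearing carbon and the methoxy-bearing carbon. The step drawn here, read from left to right, is an electrocyclic ring opening of a cyclobutenone to a vinylketene. Comparing the two sides of the drawing, C3-C8 breaks, while the methoxy group stays on C8 and the bromine stays on C7. On the right-hand side C3-C7 rises to a double bond, C6-C8 rises to a double bond and C7-C6 drops to a single bond. The drawn product is an open chain, with C7 between C6 and C3 and with C3 joined to both C7 and its oxygen by double bonds. Its C6-C8 double bond is drawn trans.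

The forecaster pictured one cyclic transition state for all of these changes. A transition state of that kind should give a path of one stage. The forecaster argued that the methoxy group on C8 would ease the opening. Its oxygen lone pair should relieve the positive character developing on that carbon, and outward rotation should avoid a repulsive interaction with the ketene terminus. The bromine on C7 was expected to have a minor effect because it would take no direct part in the bond-breaking. From these effects the forecaster guessed a value for the barrier. The forecaster reasoned that the gain from opening the four-membered ring and the cost of giving up the conjugated carbonyl should roughly offset each other. A small overall energy change would then put the transition state near the middle of the path.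

The next bond to ask about is C3-C8. The bond orders are of Wiberg's kind, in the IAO basis. Unless something else is named, an energy here is an electronic energy at B3LYP-D3(BJ)/def2-SVP in the gas phase, and a barrier is counted from the minimum at the reactant end of the path. One place to look at C3 and C8 lies on the climb. 23% into the stretch of the path in which the bonds change, the electronic energy at B3LYP-D3(BJ)/def2-SVP in the gas phase stands at 11.9 kcal/mol above the minimum at the reactant end of the path; C3-C8 is 1.77 Å long (bond order 0.74).

Where does the transition state lie? The transition state comes at 53% of the stretch of the path in which the bonds change. Seen from the breaking bond, C3-C8 is half changed at 49% of that stretch. On the position of the saddle point, the blind forecast that the transition state would be central holds: judged by how far the bond changes have come, the transition state is central. What do the two ring atoms look like at that point? 53% into the stretch of the path in which the bonds change, the electronic energy at B3LYP-D3(BJ)/def2-SVP in the gas phase stands at 20.7 kcal/mol above the minimum at the reactant end of the path; C3-C8 is 2.11 Å long (bond order 0.39).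

How high is this saddle point? The calculation gives a barrier of 20.7 kcal/mol in electronic energy above the minimum at the reactant end of the path at B3LYP-D3(BJ)/def2-SVP in the gas phase. Beside it stands a barrier of 25.7 kcal/mol in electronic energy above the minimum at the reactant end of the path at ωB97M-V/def2-TZVP//B3LYP-D3(BJ)/def2-SVP in the gas phase. The blind forecast of 24.0 kcal/mol for the barrier in electronic energy above the minimum at the reactant end of the path at B3LYP-D3(BJ)/def2-SVP in the gas phase came out 3.3 kcal/mol too high. As to the shape of the path, the blind forecast that the path would run in one stage holds: along the path the bonds change in one stage.

Beyond the saddle point the same two atoms remain the ones to look at. 97% into the stretch of the path in which the bonds change, the electronic energy at B3LYP-D3(BJ)/def2-SVP in the gas phase stands at 8.2 kcal/mol above the minimum at the reactant end of the path; C3-C8 is 2.58 Å long (bond order 0.08). At 97% of that stretch the path is not yet at its end: the energy there lies 12.5 kcal/mol above the minimum at the product end of the path. The step has a -4.3 kcal/mol reaction energy in electronic energy between the minima at the two ends of the path at B3LYP-D3(BJ)/def2-SVP in the gas phase.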